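Read this the way you read a scheme on the board, starting at the reactant end of the path with the two molecules as drawn: `COC(=O)[C:2]#[N+:6][S-:8].CCN(C)[C:3]#[N:5]>>CCN(C)[c:3]1[s:8][n:6][c:2](C(=O)OC)[n:5]1`. The left-hand molecule, `COC(=O)[C:2]#[N+:6][S-:8]`, carries the ester group on C2. C2 is triple-bonded to N6, N6 bears the formal plus charge, and N6 holds S8, the atom with the formal minus charge. The other molecule, `CCN(C)[C:3]#[N:5]`, has the ethylmethylamino group on C3, and C3 is triple-bonded to N5.

As drawn, from left to right, this step is a 1,3-dipolar cycloaddition of a nitrile sulfide to a cyano group.

On the right stands `CCN(C)[c:3]1[s:8][n:6][c:2](C(=O)OC)[n:5]1`, a five-membered ring made of C2, N5, C3, S8 and N6. N5 links C2 to C3, and N6 links C2 to S8, with the ester group still on C2 and the amino group still on C3. Two bonds must form for that ring to close: C2-N5 and S8-C3. Both of the drawn triple bonds, C2-N6 and N5-C3, end up inside the ring. A chemist wants three things from this scheme: how high the climb is, where its top stands, and how the two new bonds share the work.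

For the numbers, unless the sentence names something else, read every energy as electronic energy at B3LYP-D3(BJ)/def2-SVP in the gas phase and every barrier as measured from the complex of the two partners. By bond order is meant the Wiberg bond order in the IAO basis.

Take the distance between C2 and N5 and the distance between S8 and C3. The point at 24% of the stretch of the path in which the bonds change has an electronic energy at B3LYP-D3(BJ)/def2-SVP in the gas phase of 13.7 kcal/mol above the complex of the two partners, with 1.92 Å for C2-N5 (bond order 0.38), 3.14 Å for S8-C3 (0.10).

Where does the transition state lie? 24% of the stretch of the path in which the bonds change lies before the transition state.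

How high is the climb? The calculation gives a barrier that comes to 13.7 kcal/mol above the complex of the two partners, in electronic energy at B3LYP-D3(BJ)/def2-SVP in the gas phase. Beside it stands a barrier that comes to 15.1 kcal/mol above the complex of the two partners, in electronic energy at ωB97M-V/def2-TZVP//B3LYP-D3(BJ)/def2-SVP in the gas phase.

Which of the two new bonds has come further at the transition state? At the transition state, S8-C3 is less advanced than C2-N5.

How far have the bond changes come at the transition state as a whole? Judged by how far the bond changes have come at the transition state, 20% on average (under 40% early, over 60% late), the transition state is early; the per cent of the stretch says where it lies on the way, which is another measure.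

Do C2-N5 and S8-C3 change together or one after the other? Along the path C2-N5 changes before S8-C3. C2-N5 reaches half of its change at 34% of the stretch of the path in which the bonds change, and S8-C3 reaches half of its change at 68% of that stretch. The path has a single stage.

Now take C2-N5 and S8-C3 again. The point at 98% of the stretch of the path in which the bonds change has an electronic energy at B3LYP-D3(BJ)/def2-SVP in the gas phase of 34.7 kcal/mol below the complex of the two partners, with 1.37 Å for C2-N5 (bond order 1.21), 1.92 Å for S8-C3 (0.97).

At 98% of that stretch the path is not yet at its end: the energy there lies 15.5 kcal/mol above the minimum at the product end of the path. The step as a whole has a reaction energy of -50.2 kcal/mol between the minima at the two ends of the path, in electronic energy at B3LYP-D3(BJ)/def2-SVP in the gas phase. On the same geometries the more reliable ωB97M-V/def2-TZVP gives this step a reaction energy of -59.8 kcal/mol.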